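The forecaster thought at once of a ring closure: a conjugated diene whose two outer carbons would bond to each other. The reactant is `C=C(C)/C=C/C`, with labels `C[C:1](=[CH2:8])/[CH:5]=[CH:6]/C`, and the product is `CC1=CC(C)C1`, a ring of four carbons.

Which bonds change? As drawn, C6-C8 forms. C1-C8 drops to a single bond, C1-C5 rises to a double bond, and C5-C6 drops to a single bond. One methyl group sits on C1 and another on C6, in the reactant and in the product alike.

How high should the barrier be? The forecaster reasoned that an open conjugated diene would be the more comfortable arrangement, and that the small ring with a double bond inside it should lie above it in energy. It reasoned that neither methyl group could make up for this. The forecaster argued that opening the ring would have a barrier of its own, so that the closing barrier should be that barrier with the energy cost of the closure added to it.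

Where should the transition state sit? The forecaster inferred that a closure costing energy should have a late transition state, one resembling the ring. It pictured the two outer carbons as twisted and pyramidalised there, and it expected the new bond to be longer than an ordinary single bond.

The energies are electronic energies at B3LYP-D3/TZVP in the gas phase, each side as the set optimised it: the energies and the saddle point come from the RGD1 data set, which assigned the saddle point to this reaction with a trained classifier and reports no path followed from it at a DFT level. Ours are the bond orders (Wiberg, IAO basis) and the IAO charges, at B3LYP-D3(BJ)/def2-SVP on the set's geometries.

How close are the two outer carbons at the saddle point? The optimised structure has C6-C8 measuring 2.16 Å at the transition state. On this distance: the forecast of 2.14 Å for C6-C8 is 0.02 Å shorter than the calculated value and counts as a hit.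

What do the bond orders say of the four reacting atoms? The new contact shows a C6-C8 bond order of 0.60. The two outer bonds of the chain appear with a C1-C8 bond order of 1.33 and a C5-C6 bond order of 1.33. Between them stands a C1-C5 bond order of 1.56.

How far has the new bond come? C6-C8 has made 59% of its change in bond order. As to the position of the saddle point, the blind forecast that the transition state would be late does not hold: the saddle point is central.

What does the closure cost between reactant and product? The calculation finds a reaction energy that comes to 13.7 kcal/mol.

What of the way back? Opening the ring meets a reverse barrier of 32.6 kcal/mol above the product.

How high is the climb in the closing direction? It comes out as a barrier above the reactant that comes to 46.3 kcal/mol. The blind forecast of 44.0 kcal/mol for the barrier lies 2.3 kcal/mol under the calculated value.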